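The structures in `C/[C:9](c1ccccc1)=[S+:7]\[O-:5].FC(F)(F)[C:6]#[CH:3]>>C[C@:9]1(c2ccccc2)[S:7][O:5][CH:3]=[C:6]1C(F)(F)F` carry their substituents on the reacting atoms themselves. C9 bears a methyl group and a phenyl ring and is drawn double-bonded to S7, which carries O5 with its negative formal charge. The alkyne is terminal: C3 bears hydrogen, and C6 bears the trifluoromethyl group. The step drawn here, read from left to right, is a 1,3-dipolar cycloaddition of a sulfine (a thiocarbonyl oxide) to an alkyne. Two new bonds form, C9-C6 and O5-C3, and the product ring holds the five atoms C9, S7, O5, C3 and C6. C9-S7 drops to a single bond, and C6-C3 is drawn triple on the left and double on the right.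

The forecaster thought the sulfine a fairly stabilized dipole and the alkyne a linear, relatively unpolarizable partner; it reasoned that distorting both toward the transition state would cost real energy. It expected the electron-poor alkyne to help by lowering the gap to the carbon-rich dipole. The forecaster reasoned that the conjugation of the phenyl ring with the dipole would be partly given up. For the overall change, the forecaster reasoned that trading a triple bond and a weak carbon-sulfur double bond for two new single bonds and a carbon-carbon double bond should release a great deal of energy. It expected the lost phenyl conjugation and the weak sulfur-oxygen bond to temper this.

For the energies that come next, barriers are counted from the separated molecules; unless something else is named they are given in electronic energy, in the gas phase, at ωB97M-V/def2-TZVP//B3LYP-D3(BJ)/def2-SVP. The calculation gives the step a barrier of 17.2 kcal/mol in electronic energy above the separated molecules at ωB97M-V/def2-TZVP//B3LYP-D3(BJ)/def2-SVP in the gas phase. On the height of this saddle point, the blind forecast of 16.0 kcal/mol for the barrier in electronic energy above the separated molecules at ωB97M-V/def2-TZVP//B3LYP-D3(BJ)/def2-SVP in the gas phase lies 1.2 kcal/mol under the calculated value and counts as a hit.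

The complex of the two partners offers a second zero, and from it the step shows a barrier of 23.7 kcal/mol in electronic energy above the complex of the two partners at ωB97M-V/def2-TZVP//B3LYP-D3(BJ)/def2-SVP in the gas phase. At the level of the geometries, the gap between the two zeros can be stated directly. Counted from the complex of the two partners the barrier in electronic energy at B3LYP-D3(BJ)/def2-SVP in the gas phase is 9.7 kcal/mol higher than counted from the separated molecules. Keep basis-set superposition in mind: with a double-zeta basis, partners that sit close use each other's basis functions, so the complex and the saddle point both come out a few kcal/mol too low relative to the separated molecules.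

What do other levels make of the same geometries? With the saddle point and the minima on both sides kept as optimised at B3LYP-D3(BJ)/def2-SVP, the barrier in electronic energy above the separated molecules in the gas phase comes to 6.7 kcal/mol at B3LYP-D3(BJ)/def2-SVP, 12.0 kcal/mol at M06-2X/6-311+G(d,p), 20.7 kcal/mol at ωB97X-D/def2-TZVP and 17.2 kcal/mol at ωB97M-V/def2-TZVP. Measured against the geometry's own level, in electronic energy in the gas phase, the change from B3LYP-D3(BJ)/def2-SVP to M06-2X/6-311+G(d,p)//B3LYP-D3(BJ)/def2-SVP raises the barrier, counted from the separated molecules, by 5.3 kcal/mol. On the same reckoning, in electronic energy in the gas phase, the change from B3LYP-D3(BJ)/def2-SVP to ωB97X-D/def2-TZVP//B3LYP-D3(BJ)/def2-SVP raises the barrier, counted from the separated molecules, by 14.0 kcal/mol.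

Continuum models of the solvent come last. Going from the gas phase to a conductor-like polarizable continuum model of acetonitrile at B3LYP-D3(BJ)/def2-SVP, in electronic energy, raises the barrier, counted from the separated molecules, by 3.3 kcal/mol, while going from the gas phase to the SMD (solvation model based on density) continuum model of acetonitrile at B3LYP-D3(BJ)/def2-SVP, in electronic energy, raises the barrier, counted from the separated molecules, by 2.6 kcal/mol. Two further models complete the set: going from the gas phase to a conductor-like polarizable continuum model of toluene at B3LYP-D3(BJ)/def2-SVP, in electronic energy, raises the barrier, counted from the separated molecules, by 1.7 kcal/mol, and going from the gas phase to the SMD (solvation model based on density) continuum model of toluene at B3LYP-D3(BJ)/def2-SVP, in electronic energy, raises the barrier, counted from the separated molecules, by 1.7 kcal/mol.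

The step ends in the ring `C[C@]1(c2ccccc2)SOC=C1C(F)(F)F`. The calculation assigns it a reaction energy in electronic energy between the separate, relaxed molecules of the two sides at ωB97M-V/def2-TZVP//B3LYP-D3(BJ)/def2-SVP in the gas phase that comes to -54.1 kcal/mol. The blind forecast of -42.0 kcal/mol for the reaction energy in electronic energy between the separate, relaxed molecules of the two sides at ωB97M-V/def2-TZVP//B3LYP-D3(BJ)/def2-SVP in the gas phase lies 12.1 kcal/mol over the calculated value. The path itself shows a reaction energy in electronic energy between the minima at the two ends of the path at ωB97M-V/def2-TZVP//B3LYP-D3(BJ)/def2-SVP in the gas phase that comes to -47.7 kcal/mol. Next comes a reaction energy in electronic energy between the minima at the two ends of the path at B3LYP-D3(BJ)/def2-SVP in the gas phase that comes to -55.0 kcal/mol.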